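A: The forecaster's first thought went to what separates the two sides: `C1CC1[C:4]([O:6][CH2:8][CH:7]=[CH2:3])=[S:9]>>C1CC1[C:4](=[O:6])[S:9][CH2:3][CH:7]=[CH2:8]`.

B: What changes in the drawing?

A: S9-C3 forms and O6-C8 breaks. C4-O6 rises to a double bond and S9-C4 drops to a single bond. C8-C7 rises to a double bond and C7-C3 drops to a single bond. The three-membered carbon ring on C4 stays as drawn on both sides.

B: And what kind of step is that?

A: The step drawn here, read from left to right, is a concerted [3,3] rearrangement of an O-allylic thiono compound to the S-allylic thiolo compound.

B: Where did the forecaster go from the bonds?

A: To the energy balance. The forecaster reasoned that the product would gain a much stronger carbon-oxygen double bond in exchange for its carbon-sulfur double bond. It argued that a weaker carbon-sulfur single bond in place of a carbon-oxygen single bond would cost less. The forecaster concluded that the step would be strongly downhill. The forecaster reasoned that such a step should have an early transition state.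

B: What would that mean for the barrier?

A: The forecaster expected a soft, polarizable thiocarbonyl to lower the barrier against an all-oxygen analogue. It guessed a figure for the barrier on that reasoning.

B: And what lengths would go with an early transition state?

A: The forecaster reasoned that a large sulfur would keep the forming S9-C3 contact long. The breaking O6-C8 bond should be only moderately stretched.

B: Let us take the calculation then. How high is the climb?

A: For the energies, the level is ωB97M-V/def2-TZVP//B3LYP-D3(BJ)/def2-SVP in the gas phase and the energies are given in electronic energy, unless something else is named; a barrier is counted from the reactant at its lowest located minimum. Keeping the structures of the saddle point and of the minima on both sides as B3LYP-D3(BJ)/def2-SVP gave them, the barrier in electronic energy above the reactant at its lowest located minimum in the gas phase is 30.1 kcal/mol at B3LYP-D3(BJ)/def2-SVP, 34.2 kcal/mol at M06-2X/6-311+G(d,p), 35.1 kcal/mol at M06-2X/def2-TZVP, 31.5 kcal/mol at PBE0-D3(BJ)/def2-TZVP and 34.4 kcal/mol at ωB97M-V/def2-TZVP. The blind forecast of 24.0 kcal/mol for the barrier in electronic energy above the reactant at its lowest located minimum at ωB97M-V/def2-TZVP//B3LYP-D3(BJ)/def2-SVP in the gas phase was 10.4 kcal/mol too low.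

B: What about the two ends of the step?

A: The calculation gives a -13.1 kcal/mol reaction energy in electronic energy between the separate, relaxed molecules of the two sides at ωB97M-V/def2-TZVP//B3LYP-D3(BJ)/def2-SVP in the gas phase.

B: Does a continuum medium change the climb?

A: Going from the gas phase to the SMD (solvation model based on density) continuum model of acetonitrile at B3LYP-D3(BJ)/def2-SVP, in electronic energy, lowers the barrier, counted from the reactant at its lowest located minimum, by 2.5 kcal/mol. Going from the gas phase to the SMD (solvation model based on density) continuum model of toluene at B3LYP-D3(BJ)/def2-SVP, in electronic energy, lowers the barrier, counted from the reactant at its lowest located minimum, by 1.2 kcal/mol.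

B: Now the saddle point itself. What does it look like?

A: The calculation has the six reacting atoms in a chair. For the new contact to sulfur, the path closes with an S9-C3 distance of 1.84 Å at the product end of the path. The optimised structure has an S9-C3 distance of 2.60 Å at the transition state. The forecast of 2.65 Å for S9-C3 was 0.05 Å too long, which counts as a hit.

B: And the bond to oxygen?

A: The path opens with an O6-C8 distance of 1.44 Å at the reactant end of the path. The saddle point carries an O6-C8 distance of 1.89 Å at the transition state. The forecast of 2.05 Å for O6-C8 was 0.16 Å too long.

B: What do the bond orders add?

A: Here the bond orders are of Wiberg's kind, in the IAO basis and the charges are IAO charges, at B3LYP-D3(BJ)/def2-SVP. The two drawn bonds stand as S9-C3 with a bond order of 0.29 at the transition state and O6-C8 with a bond order of 0.44. Around C4 the structure has C4-O6 with a bond order of 1.41 and S9-C4 with a bond order of 1.40. In the allyl unit it has C8-C7 with a bond order of 1.34 and C7-C3 with a bond order of 1.59.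

B: And the charges on oxygen and sulfur?

A: The path starts with O6 with a charge of -0.28 e at the reactant end of the path and reaches O6 with a charge of -0.39 e at the transition state. For the sulfur the two values are S9 with a charge of -0.23 e at the reactant end of the path and S9 with a charge of -0.18 e at the transition state.

B: How far along has each of the two drawn bonds come?

A: S9-C3 stands at 29% of its change in bond order, and O6-C8 stands at 51% of its change in bond order. The two forming and breaking bonds have made 40% of their change in bond order on average, with a synchronicity of 0.73 at the transition state. At the transition state, O6-C8 is further along than S9-C3. Along the path the bonds change in one stage. The blind forecast that the transition state would be early does not hold: this is a central transition state.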